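`C1C[C@@H]([C@@]2([C@H]3[C@H](O)C(=C4[C@](C)([C@H]3C2)CC[C@H](C4)[C:8](C(O)=O)=[CH2:1])C)C(O)=O)CC2=C(C(=O)C[C@H]2[C@H]1C)C.C[C:6](C)C`

Two bonds concern you here, C1-C6 and C1-C8, and you read them off this reaction: `C1C[C@@H]([C@@]2([C@H]3[C@H](O)C(=C4[C@](C)([C@H]3C2)CC[C@H](C4)[C:8](C(O)=O)=[CH2:1])C)C(O)=O)CC2=C(C(=O)C[C@H]2[C@H]1C)C.C[C:6](C)C>>C1(=C2C[C@@H](CC[C@@H]([C@@H]2CC1=O)C)[C@@]1([C@@H]2[C@H](C1)[C@]1(C(=C(C)[C@H]2O)C[C@@H](CC1)[C:8]([CH2:1][C:6](C)(C)C)C(O)=O)C)C(=O)O)C`. C1-C6 forms, between the methylene carbon C1 of the substrate and the central carbon C6 of the tert-butyl radical. C1-C8 becomes a single bond. No bond breaks as drawn. In kind, the step is an attack of a carbon radical at the unsubstituted end of an alkene that bears a carbonyl group.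

What sits on the reacting atoms? C1 carries two hydrogens. C8 carries a carboxylic acid group and a carbon of a six-membered ring. C6 carries three methyl groups. The hydroxyl group, the ketone and the second carboxylic acid group stand on other carbons. In the product, C8 bears the unpaired electron.

So what do you ask? How close are C1 and C6 at the transition state? What has happened to C1-C8 there? How high does the barrier lie, and where does the step finish?

Take the distances. The saddle point has a C1-C6 separation of 2.31 Å at the saddle, with C1-C8 at 1.36 Å in the transition state. Beside that picture stand the two others, with C1-C8 of length 1.33 Å at the path's start and a C1-C8 distance of 1.49 Å in the path's last minimum. The new bond itself comes to a C1-C6 distance of 1.57 Å at the product end of the path.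

Now the energies: numbers mean gas-phase electronic energy, measured from the partners' complex. Both geometries and energies were computed with OrbMol v2 (a neural network potential). How high is the climb? The calculation gives a barrier of 5.5 kcal/mol. And the finish? For the whole step, you have a reaction energy that comes to -20.9 kcal/mol from one end of the path to the other. The start is one located arrangement of the partners, in one conformer, which need not be the lowest. The potential approximates ωB97M-V with def2-TZVPD.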